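`Br[C:8]#[N+:5][O-:9].C[C:4](C)=[CH:7]c1ccccc1F`

I start with the ring of atoms in which the bonds change. At the saddle point it has five atoms: C4, C7, O9, N5 and C8. I write the step down as drawn: `Br[C:8]#[N+:5][O-:9].C[C:4](C)=[CH:7]c1ccccc1F>>C[C:4]1(C)[C:8](Br)=[N:5][O:9][C@@H:7]1c1ccccc1F`. As drawn, from left to right, this step is a 1,3-dipolar cycloaddition of a nitrile oxide to an alkene.

Now I read the left side. C8 carries the bromine and has a triple bond to N5. N5 carries the formal plus charge and is joined to O9, which carries the formal minus charge. In the other molecule, C4 carries two methyl groups and has a double bond to C7. C7 carries one hydrogen and a phenyl ring with a fluorine beside the point of attachment.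

Next I settle what must change. C8-C4 forms. O9-C7 forms. That makes two new bonds. C4-C7 drops to a single bond. C8-N5 is drawn double in the product, and the bromine stays on C8.

So much for the structures. I take the saddle point and the minima on both sides as optimised at B3LYP-D3(BJ)/def2-SVP. Every other level is a single point on those geometries. How high is the barrier? How far does that number differ from level to level? The setting, unless another is named: electronic energy, B3LYP-D3(BJ)/def2-SVP, the gas phase, with a barrier measured from the separated molecules.

I take the shifts first. What does the dispersion term do? At B3LYP-D3(BJ)/def2-SVP, in electronic energy, the D3(BJ) dispersion term lowers the barrier, counted from the separated molecules, by 9.5 kcal/mol. What does a change to the next level do? Set against B3LYP-D3(BJ)/def2-SVP, PBE0-D3(BJ)/def2-SVP//B3LYP-D3(BJ)/def2-SVP raises the barrier, counted from the separated molecules, by 1.4 kcal/mol; both barriers are in electronic energy in the gas phase. I move on to the next name. Set against B3LYP-D3(BJ)/def2-SVP, ωB97X-D/def2-SVP//B3LYP-D3(BJ)/def2-SVP raises the barrier, counted from the separated molecules, by 5.6 kcal/mol; both barriers are in electronic energy in the gas phase. One level remains, with the same name on another basis set. Set against B3LYP-D3(BJ)/def2-SVP, ωB97X-D/def2-TZVP//B3LYP-D3(BJ)/def2-SVP raises the barrier, counted from the separated molecules, by 8.1 kcal/mol; both barriers are in electronic energy in the gas phase.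

Now I want the barriers themselves. In the calculation, level after level on the same structures (the saddle point and the minima on both sides, from B3LYP-D3(BJ)/def2-SVP), the barrier in electronic energy above the separated molecules in the gas phase reads 6.8 kcal/mol at B3LYP-D3(BJ)/def2-SVP, 16.3 kcal/mol at B3LYP/def2-SVP, 8.2 kcal/mol at PBE0-D3(BJ)/def2-SVP, 12.4 kcal/mol at ωB97X-D/def2-SVP and 14.9 kcal/mol at ωB97X-D/def2-TZVP.

One question is left: what separates the two sides of the step at each level? I begin with the level of the geometry, which yields a reaction energy that comes to -50.4 kcal/mol in electronic energy between the separate, relaxed molecules of the two sides at B3LYP-D3(BJ)/def2-SVP in the gas phase. Beside it I put a reaction energy that comes to -41.0 kcal/mol in electronic energy between the separate, relaxed molecules of the two sides at B3LYP/def2-SVP//B3LYP-D3(BJ)/def2-SVP in the gas phase. Next comes a reaction energy that comes to -56.1 kcal/mol in electronic energy between the separate, relaxed molecules of the two sides at PBE0-D3(BJ)/def2-SVP//B3LYP-D3(BJ)/def2-SVP in the gas phase. Then I note a reaction energy that comes to -56.5 kcal/mol in electronic energy between the separate, relaxed molecules of the two sides at ωB97X-D/def2-SVP//B3LYP-D3(BJ)/def2-SVP in the gas phase. I close with a reaction energy that comes to -51.9 kcal/mol in electronic energy between the separate, relaxed molecules of the two sides at ωB97X-D/def2-TZVP//B3LYP-D3(BJ)/def2-SVP in the gas phase.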